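The forecaster thought of a single concerted rearrangement on seeing `C[C:9](=[CH2:2])[C@H:6](O)[NH:7]C>>C[C@:9]1([NH:7]C)[CH2:2][C@@H:6]1O`. It pictured the methylamino group walking from C6 onto C9 and C6 swinging over to C2. I read the drawing myself now. C6 carries the hydroxyl group and N7. C9 carries a methyl group and a double bond to C2. In the product, C6, C2 and C9 close a three-membered ring. N7 stands on C9. The hydroxyl group stays on C6. So I count the changes. C6-N7 breaks. N7-C9 forms. C6-C2 forms. C9-C2 drops to a single bond.

I follow the forecaster's estimate next. It reasoned that N7 would bridge the C6 and C9 pair. It thought the nitrogen lone pair would assist the departure from C6. The hydroxyl group on C6 should ease the loosening of C6-N7 somewhat. Even so, the forecaster judged that one gas-phase step of this kind would demand a large distortion energy. It expected a barrier to match. The forecaster reasoned that a bridging nitrogen should give C6-N7 and N7-C9 lengths of comparable size. It expected the forming N7-C9 to be slightly longer than the breaking C6-N7. It expected a transition state near the middle of the path. I will check each item in turn.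

I go to the calculation now. The level is ωB97M-V/def2-TZVP//B3LYP-D3(BJ)/def2-SVP in the gas phase and the energies are given in electronic energy, unless something else is named; a barrier is counted from the minimum at the reactant end of the path. How high is the climb? The calculation gives an 85.2 kcal/mol barrier in electronic energy above the minimum at the reactant end of the path at ωB97M-V/def2-TZVP//B3LYP-D3(BJ)/def2-SVP in the gas phase. The blind forecast of 62.0 kcal/mol for the barrier in electronic energy above the minimum at the reactant end of the path at ωB97M-V/def2-TZVP//B3LYP-D3(BJ)/def2-SVP in the gas phase lies 23.2 kcal/mol under the calculated value. I note an 8.4 kcal/mol reaction energy in electronic energy between the minima at the two ends of the path at ωB97M-V/def2-TZVP//B3LYP-D3(BJ)/def2-SVP in the gas phase too.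

Next comes the saddle point. It carries a single imaginary frequency of 549i cm-1. Which bonds move in that mode? N7-C9 makes up 66% of the stretching of the three forming and breaking bonds in the imaginary mode. C6-N7 makes up 28% of the stretching of the three forming and breaking bonds in the imaginary mode. C6-C2 makes up 6% of the stretching of the three forming and breaking bonds in the imaginary mode.

Now the lengths, bond by bond. I commit to the breaking bond here. The reactant has C6-N7 measuring 1.46 Å at the reactant end of the path. The optimised saddle point has C6-N7 measuring 2.11 Å at the transition state. The forecast of 2.05 Å for C6-N7 is 0.06 Å shorter than the calculated value and counts as a hit. I move to the bond forming on nitrogen. The computed structures have N7-C9 measuring 1.44 Å at the product end of the path and N7-C9 measuring 1.70 Å at the transition state. The forecast of 2.10 Å for N7-C9 is 0.40 Å longer than the calculated value. The guess that N7-C9 would be slightly longer than C6-N7 does not hold: it is the shorter, and the two lengths lie further apart than forecast. The ring-closing bond remains, and there I find C6-C2 measuring 2.35 Å and C6-C2 measuring 1.50 Å at the product end of the path.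

How far have the bonds come? Bond orders are Wiberg bond orders in the IAO basis and charges are IAO charges, at B3LYP-D3(BJ)/def2-SVP. I write down a C6-C2 bond order of 0.20 at the transition state, an N7-C9 bond order of 0.59 and a C6-N7 bond order of 0.37. Beside them I put a C9-C2 bond order of 1.27. The charges I take in pairs. I see C2 with a charge of -0.32 e at the reactant end of the path and C2 with a charge of -0.56 e at the transition state. I also see N7 with a charge of -0.40 e at the reactant end of the path and N7 with a charge of -0.44 e at the transition state.

I turn these bond orders into progress, one bond at a time. C6-C2 stands at 20% of its change in bond order. C6-N7 stands at 64% of its change in bond order. N7-C9 stands at 58% of its change in bond order. Then the sequence. Along the path C6-C2 lags behind C6-N7. Along the path the bonds change in one stage. One average remains to write down. The three forming and breaking bonds have made 47% of their change in bond order on average at the transition state. I commit to the position of the saddle point now: the blind forecast that the transition state would be central holds: this is a central transition state.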